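`[N-:9]=[N+:6]=[O:2].COC(=O)CN1C(=O)[CH:1]=[CH:7]C1=O`

Carbonyl carbons sit right next to both reacting carbons, C1 and C7, and each of those two carbons also carries one hydrogen, in this step: `[N-:9]=[N+:6]=[O:2].COC(=O)CN1C(=O)[CH:1]=[CH:7]C1=O>>COC(=O)CN1C(=O)[C@@H:1]2[O:2][N:6]=[N:9][C@@H:7]2C1=O`. As drawn, from left to right, this step is a 1,3-dipolar cycloaddition of nitrous oxide to an alkene.

Start with the alkene partner, `COC(=O)CN1C(=O)[CH:1]=[CH:7]C1=O`. Its five-membered ring is made of the ring nitrogen, two carbonyl carbons, and C1 and C7, with C1 joined to C7 by the double bond. Each carbonyl carbon links the ring nitrogen to one alkene carbon, so each alkene carbon has one carbonyl group on it. Outside the ring, the nitrogen carries a methylene group, and that methylene carries a methyl ester group. As drawn, the side chain and both ring carbonyl groups stay untouched through the step.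

The other partner, `[N-:9]=[N+:6]=[O:2]`, is a chain of three atoms: N9 at one end, N6 in the middle, O2 at the other end. Drawn this way, it has double bonds N9-N6 and O2-N6, a formal negative charge on N9 and a formal positive charge on N6. The two ends are the atoms that react; N6 gets no new partner.

Two bonds form in this one step: O2-C1 and N9-C7. C1-C7 drops to a single bond, and so does O2-N6. N9-N6 is drawn as a double bond on both sides of the arrow. At the saddle point the reacting atoms form a ring of five atoms.

New in the product is a five-membered ring of C1, O2, N6, N9 and C7, which shares C1-C7 with the old ring; C1 now bears oxygen, C7 bears nitrogen, and the formal charges are gone.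

On geometries from B3LYP-D3(BJ)/def2-SVP throughout: electronic energies in the gas phase, with barriers from the separated molecules. This step's barrier reads 31.6 kcal/mol at M06-2X/def2-TZVP and 28.5 kcal/mol at ωB97M-V/def2-TZVP, a move by -3.1 kcal/mol. Its class, 75 steps computed alike, has a median of -3.1 kcal/mol for that change, with eight of ten from -3.5 kcal/mol to -2.7 kcal/mol: this step lies inside that span. A next step of this class computed alike: its barrier at M06-2X/def2-TZVP plus the class's median, give or take 0.4 kcal/mol, is what to expect at ωB97M-V/def2-TZVP: it held in eight of ten or more of these steps. For this step too the sum came within the allowance: 28.5 kcal/mol, 0.0 kcal/mol from its barrier at ωB97M-V/def2-TZVP.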